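What can be read off before any calculation is consulted? The step as drawn is `C[CH2:6]/[N:3]=[CH:5]/N.N[CH:8]=[CH2:2]>>C/[CH:6]=[N:3]\[CH:5](N)[CH:8](N)[CH3:2]`. One partner, `C[CH2:6]/[N:3]=[CH:5]/N`, has an amino group on C5, and C5 is double-bonded to N3. N3 is joined to C6, which bears a methyl group and the hydrogen H6. The other partner, `[CH2:2]=[CH:8]N`, has an amino group on C8, and C8 is double-bonded to C2, a methylene end. Both carbons that meet in the new carbon-carbon bond therefore carry an amino group.

Which bonds have to change? C6-H6 breaks and C2-H6 forms, while C5-C8 forms as a new bond. C6-N3 rises to a double bond, C5-N3 drops to a single bond, and C8-C2 drops to a single bond. The reacting atoms form a ring of six atoms at the transition state.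

What would one expect from these structures alone? The forecaster reasoned that this was a concerted group transfer of the ene type, with the enamine as the enophile. It judged the electronic match poor. An ene reaction should want an electron-poor enophile, and the forecaster thought both partners electron-rich. It argued that C5 would have some electrophilic character toward C8, and that C2 could accept the hydrogen in a proton-like sense. The forecaster concluded that the barrier would be that of a thermal ene process between unactivated partners.

The forecaster judged the contact between C5 and C8 to be the more polar and more favourable interaction. It expected C5-C8 to change before C2-H6. The forecaster reasoned that bonds of comparable strength were being traded, so that the transition state should be central. It also expected a path in one stage, with a smooth descent to product.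

Every claim of this kind needs a number to test it, and every number needs its terms fixed. Here what follows is electronic energy at B3LYP-D3(BJ)/def2-SVP in the gas phase wherever nothing else is named, with each barrier counted from the complex of the two partners. For the bonds, the bond orders are of Wiberg's kind, in the IAO basis.

What is there to watch in the molecule? Three contacts deserve attention: the carbon-hydrogen bond being lost, the one being made, and the new carbon-carbon link. Take a point on the climb. At 24% of the stretch of the path in which the bonds change the electronic energy at B3LYP-D3(BJ)/def2-SVP in the gas phase is 31.3 kcal/mol above the complex of the two partners, with C2-H6 at 1.52 Å (bond order 0.28), C5-C8 at 2.45 Å (0.14), C6-H6 at 1.27 Å (0.64).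

How high does the climb go? At the transition state the calculation finds a barrier in electronic energy above the complex of the two partners at B3LYP-D3(BJ)/def2-SVP in the gas phase that comes to 38.0 kcal/mol. Beside it the calculation places a barrier in electronic energy above the complex of the two partners at ωB97M-V/def2-TZVP//B3LYP-D3(BJ)/def2-SVP in the gas phase that comes to 46.9 kcal/mol. The blind forecast of 38.0 kcal/mol for the barrier in electronic energy above the complex of the two partners at B3LYP-D3(BJ)/def2-SVP in the gas phase is exactly the calculated value and counts as a hit.

Where on the path does that summit stand? The transition state comes at 35% of the stretch of the path in which the bonds change. Now its position, judged by the bonds. The blind forecast that the transition state would be central holds: judged by how far the bond changes have come, the transition state is central.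

Do the bonds change together or one after the other? This can be tested by asking where each bond reaches its midpoint of change. C2-H6 is half changed at 30% of the stretch of the path in which the bonds change, and C5-C8 is half changed at 52% of that stretch. The blind forecast that C5-C8 would change before C2-H6 along the path does not hold: along the path C5-C8 lags behind C2-H6. The bond that breaks needs the same test. Along the path C6-H6 changes before C5-C8.

Is there an intermediate anywhere along the way? The blind forecast that the path would run in one stage holds: the path runs in one stage.

What remains is to look past the summit, at the same three contacts. At 76% of the stretch of the path in which the bonds change the electronic energy at B3LYP-D3(BJ)/def2-SVP in the gas phase is 24.3 kcal/mol above the complex of the two partners, with C2-H6 at 1.11 Å (bond order 0.91), C5-C8 at 2.02 Å (0.68), C6-H6 at 1.99 Å (0.04). At 76% of that stretch the path is not yet at its end: the energy there lies 31.2 kcal/mol above the minimum at the product end of the path. The calculation gives a reaction energy in electronic energy between the minima at the two ends of the path at B3LYP-D3(BJ)/def2-SVP in the gas phase that comes to -6.9 kcal/mol.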